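In `Oc1ccc([C@H:3]([CH2:5][CH:7]=[CH2:8])[CH:1]=[CH2:9])cc1` the carbon C3 carries three groups besides its hydrogen: the para-hydroxyphenyl ring, the vinyl group made of C1 and C9, and an allyl group that begins at the methylene C5 and continues through C7 to the terminal C8. The two alkene ends, C8 and C9, are both unsubstituted methylene carbons, and the phenol oxygen stands at the opposite side of the ring from C3, outside the set of reacting atoms. On the way to `Oc1ccc(/[CH:3]=[CH:1]/[CH2:9][CH2:8][CH:7]=[CH2:5])cc1` one bond is made and one is given up. C8-C9 forms. C5-C3 breaks. In the drawn structures C3-C1 rises to a double bond and C7-C5 rises to a double bond, while C1-C9 drops to a single bond and C8-C7 drops to a single bond. The double bond of the product between C3 and C1 is attached directly to the aryl ring, whereas in the reactant the ring is bonded to a saturated carbon. At the saddle point the reacting atoms form a ring of six atoms, in a chair shape.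

How high is the barrier of this step, and how does the number depend on the level chosen for the energy? As for conventions, the level is B3LYP-D3(BJ)/def2-SVP in the gas phase and the energies are given in electronic energy, unless something else is named; a barrier is counted from the reactant at its lowest located minimum. The saddle point and the minima on both sides were optimised at that level, and every other level enters as an energy evaluation on those structures. For the geometry's own level the calculation gives a barrier of 27.8 kcal/mol in electronic energy above the reactant at its lowest located minimum at B3LYP-D3(BJ)/def2-SVP in the gas phase. The step comes with a reaction energy in electronic energy between the separate, relaxed molecules of the two sides at B3LYP-D3(BJ)/def2-SVP in the gas phase that comes to -6.2 kcal/mol.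

What happens when the basis set alone is exchanged? The answer is a barrier of 27.8 kcal/mol in electronic energy above the reactant at its lowest located minimum at B3LYP-D3(BJ)/def2-TZVP//B3LYP-D3(BJ)/def2-SVP in the gas phase. In terms of the difference, set against B3LYP-D3(BJ)/def2-SVP, B3LYP-D3(BJ)/def2-TZVP//B3LYP-D3(BJ)/def2-SVP moves the barrier, counted from the reactant at its lowest located minimum, by 0.0 kcal/mol, which counts as about the same, both in electronic energy in the gas phase.

The next two levels share a name in their first part and differ in the second. One of them yields a barrier of 31.8 kcal/mol in electronic energy above the reactant at its lowest located minimum at M06-2X/6-31G(d)//B3LYP-D3(BJ)/def2-SVP in the gas phase. Here set against B3LYP-D3(BJ)/def2-SVP, M06-2X/6-31G(d)//B3LYP-D3(BJ)/def2-SVP raises the barrier, counted from the reactant at its lowest located minimum, by 3.9 kcal/mol, both in electronic energy in the gas phase. Its partner affords a barrier of 32.4 kcal/mol in electronic energy above the reactant at its lowest located minimum at M06-2X/6-311+G(d,p)//B3LYP-D3(BJ)/def2-SVP in the gas phase. For this level, set against B3LYP-D3(BJ)/def2-SVP, M06-2X/6-311+G(d,p)//B3LYP-D3(BJ)/def2-SVP raises the barrier, counted from the reactant at its lowest located minimum, by 4.5 kcal/mol, both in electronic energy in the gas phase.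

Two range-separated levels remain. For one of them, set against B3LYP-D3(BJ)/def2-SVP, ωB97X-D/def2-SVP//B3LYP-D3(BJ)/def2-SVP raises the barrier, counted from the reactant at its lowest located minimum, by 7.6 kcal/mol, both in electronic energy in the gas phase. For the other, set against B3LYP-D3(BJ)/def2-SVP, ωB97M-V/def2-TZVP//B3LYP-D3(BJ)/def2-SVP raises the barrier, counted from the reactant at its lowest located minimum, by 7.6 kcal/mol, both in electronic energy in the gas phase.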